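In `COC(=O)O[C:4]1=[CH:3][C@H:5](c2ccccc2)[O:2][C:6](=O)[CH2:1]1>>COC(=O)O[C:4](/[CH:3]=[CH:5]/c1ccccc1)=[CH2:1].O=[C:6]=[O:2]`, two bonds have to break: C1-C6 and C5-O2. The bonds that are made are already present as single bonds: C1-C4 rises to a double bond, C3-C5 rises to a double bond and O2-C6 rises to a double bond, while C4-C3 drops to a single bond. The drawn ring has six atoms, C1, C4, C3, C5, O2 and C6. The phenyl group stays on C5, the carbonate group stays on C4, and C6 leaves with O2 as carbon dioxide.

The step drawn here, read from left to right, is a retro-hetero-Diels-Alder loss of carbon dioxide from a 3,6-dihydro-2-pyranone to a diene.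

The saddle point and the minima on both sides were optimised at B3LYP-D3(BJ)/def2-SVP, and every other level here is a single point on those geometries. How high is the saddle point, what separates the two sides, and what does each of the other levels give for these two quantities?

The geometry's own level comes in here. The level is B3LYP-D3(BJ)/def2-SVP in the gas phase and the energies are given in electronic energy, unless something else is named; a barrier is counted from the reactant at its lowest located minimum. The calculation finds a barrier of 30.3 kcal/mol in electronic energy above the reactant at its lowest located minimum at B3LYP-D3(BJ)/def2-SVP in the gas phase. For the two sides it gives a -1.5 kcal/mol reaction energy in electronic energy between the separate, relaxed molecules of the two sides at B3LYP-D3(BJ)/def2-SVP in the gas phase.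

What does B3LYP/def2-SVP give on these geometries? On those geometries the step shows a barrier of 29.1 kcal/mol in electronic energy above the reactant at its lowest located minimum at B3LYP/def2-SVP//B3LYP-D3(BJ)/def2-SVP in the gas phase. The two sides are separated by a -8.4 kcal/mol reaction energy in electronic energy between the separate, relaxed molecules of the two sides at B3LYP/def2-SVP//B3LYP-D3(BJ)/def2-SVP in the gas phase. Going from B3LYP-D3(BJ)/def2-SVP to B3LYP/def2-SVP//B3LYP-D3(BJ)/def2-SVP, in electronic energy in the gas phase, lowers the barrier, counted from the reactant at its lowest located minimum, by 1.2 kcal/mol.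

The next question concerns PBE0-D3(BJ)/def2-TZVP: what stands there? The saddle point comes out with a barrier of 32.0 kcal/mol in electronic energy above the reactant at its lowest located minimum at PBE0-D3(BJ)/def2-TZVP//B3LYP-D3(BJ)/def2-SVP in the gas phase. Across the step, the calculation has a 0.9 kcal/mol reaction energy in electronic energy between the separate, relaxed molecules of the two sides at PBE0-D3(BJ)/def2-TZVP//B3LYP-D3(BJ)/def2-SVP in the gas phase. Going from B3LYP-D3(BJ)/def2-SVP to PBE0-D3(BJ)/def2-TZVP//B3LYP-D3(BJ)/def2-SVP, in electronic energy in the gas phase, raises the barrier, counted from the reactant at its lowest located minimum, by 1.8 kcal/mol.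

And at M06-2X/6-311+G(d,p)? On those geometries the calculation yields a barrier of 37.3 kcal/mol in electronic energy above the reactant at its lowest located minimum at M06-2X/6-311+G(d,p)//B3LYP-D3(BJ)/def2-SVP in the gas phase. For the two sides there is a -0.2 kcal/mol reaction energy in electronic energy between the separate, relaxed molecules of the two sides at M06-2X/6-311+G(d,p)//B3LYP-D3(BJ)/def2-SVP in the gas phase. Going from B3LYP-D3(BJ)/def2-SVP to M06-2X/6-311+G(d,p)//B3LYP-D3(BJ)/def2-SVP, in electronic energy in the gas phase, raises the barrier, counted from the reactant at its lowest located minimum, by 7.1 kcal/mol.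

Two levels remain, and they differ in the basis set alone. What does ωB97X-D/def2-SVP give? The computed saddle point stands at a barrier of 39.0 kcal/mol in electronic energy above the reactant at its lowest located minimum at ωB97X-D/def2-SVP//B3LYP-D3(BJ)/def2-SVP in the gas phase. Between the two sides lies a 3.7 kcal/mol reaction energy in electronic energy between the separate, relaxed molecules of the two sides at ωB97X-D/def2-SVP//B3LYP-D3(BJ)/def2-SVP in the gas phase. Going from B3LYP-D3(BJ)/def2-SVP to ωB97X-D/def2-SVP//B3LYP-D3(BJ)/def2-SVP, in electronic energy in the gas phase, raises the barrier, counted from the reactant at its lowest located minimum, by 8.7 kcal/mol.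

What remains is ωB97X-D/def2-TZVP: what does it give? On the same geometries it yields a barrier of 34.9 kcal/mol in electronic energy above the reactant at its lowest located minimum at ωB97X-D/def2-TZVP//B3LYP-D3(BJ)/def2-SVP in the gas phase. The two sides are separated by a -2.0 kcal/mol reaction energy in electronic energy between the separate, relaxed molecules of the two sides at ωB97X-D/def2-TZVP//B3LYP-D3(BJ)/def2-SVP in the gas phase. Going from B3LYP-D3(BJ)/def2-SVP to ωB97X-D/def2-TZVP//B3LYP-D3(BJ)/def2-SVP, in electronic energy in the gas phase, raises the barrier, counted from the reactant at its lowest located minimum, by 4.7 kcal/mol.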